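How high is the barrier of the step `C1CC1[N+:4](=[CH2:3])[O-:2].CC[C:5]#[CH:6]>>CC[C:5]1=[CH:6][CH2:3][N:4](C2CC2)[O:2]1`, how long are its two forming bonds at the transition state, and where on the path does that state lie?

On seeing the structures the forecaster thought of a single transition state in which the pi bonds would merely be redistributed, with no bond broken outright. As drawn, from left to right, this step is a 1,3-dipolar cycloaddition of a nitrone to an alkyne. Partner A is `[CH2:3]=[N+:4]([O-:2])C1CC1`, which bears O2, C3 and N4, and partner B is `[CH:6]#[C:5]CC`, which bears C5 and C6.

The drawing shows the atoms involved. C3 is a methylene carbon bonded to N4, and N4 also bears O2 and the cyclopropyl group. C5 carries the ethyl group and C6 is the terminal carbon of the triple bond. The new bonds C3-C6 and O2-C5 close a ring of five atoms, C3-N4 drops to a single bond, and the product ring holds a double bond between C5 and C6.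

The forecaster reasoned that the unsubstituted C3 would be the most exposed end of the dipole, and mistook it for the most nucleophilic end, which in a nitrone is the oxygen. It reasoned that C6 would be the more exposed end of the triple bond and, probably wrongly, the more electrophilic one; the terminal carbon of such an alkyne is usually the more nucleophilic end. C5 was thought to be the less accessible and, probably wrongly, the somewhat electron-richer alkyne carbon; the ethyl group tends to make C6 the electron-richer one. The forecaster concluded that C3-C6 should be more advanced at the transition state than O2-C5. It expected the forming carbon-carbon bond to be shorter than the forming carbon-oxygen bond. The forecaster judged from those two lengths that the transition state would be central. It reasoned that the linear triple bond would have to bend on the way up. The barrier should therefore sit a little above that of a nitrone adding to an alkene.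

The calculation joins the two ends of the path through a saddle point with a single imaginary frequency of 418i cm-1, and the path has a single stage. Along that mode, of the stretching of the two forming bonds in the imaginary mode, C3-C6 makes up 70%.

For the new carbon-carbon contact the optimised structure has C3-C6 measuring 2.14 Å at the transition state. The forecast of 2.18 Å for C3-C6 was 0.04 Å too long, which counts as a hit. The carbon-oxygen contact comes out with O2-C5 measuring 2.19 Å. The forecast of 2.38 Å for O2-C5 was 0.19 Å too long. The two bonds finish with C3-C6 measuring 1.51 Å at the product end of the path and O2-C5 measuring 1.37 Å.

How far have the bonds come at the saddle point? Bond orders are Wiberg bond orders in the IAO basis and charges are IAO charges, at B3LYP-D3(BJ)/def2-SVP. Among the forming bonds the structure shows a C3-C6 bond order of 0.37 at the transition state and an O2-C5 bond order of 0.27. The bonds inside the partners stand at a C3-N4 bond order of 1.38, a C6-C5 bond order of 2.49 and an N4-O2 bond order of 1.23. C3-C6 has covered 37% of the way to its product bond order, and O2-C5 has covered 26% of the way to its product bond order. The two forming bonds have made 31% of their change in bond order on average. The blind forecast that the transition state would be central does not hold: the saddle point is early.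

The frontier orbitals come next. Partner A offers the HOMO of partner A at -6.1 eV at B3LYP-D3(BJ)/def2-SVP and the LUMO of partner A at -0.7 eV at B3LYP-D3(BJ)/def2-SVP. Partner B offers the HOMO of partner B at -7.3 eV at B3LYP-D3(BJ)/def2-SVP and the LUMO of partner B at 1.0 eV at B3LYP-D3(BJ)/def2-SVP. Pairing them across the two molecules, the gap from the HOMO of partner A to the LUMO of partner B at B3LYP-D3(BJ)/def2-SVP, 7.2 eV, is larger than the gap from the HOMO of partner B to the LUMO of partner A at B3LYP-D3(BJ)/def2-SVP, 6.5 eV. The charge distribution at the saddle point has a net charge of 0.01 e on partner A at the transition state and a net charge of -0.01 e on partner B at the transition state.

That leaves the energies. The level is ωB97M-V/def2-TZVP//B3LYP-D3(BJ)/def2-SVP in the gas phase, the energies are given in electronic energy with zero-point energy and a barrier is counted from the complex of the two partners, unless something else is named. Taking the partners apart at the saddle point, the 12.2 kcal/mol of electronic energy to distort partner A, the 9.6 kcal/mol of electronic energy to distort partner B and the electronic interaction energy of -13.1 kcal/mol between them add up to the barrier of 8.7 kcal/mol in electronic energy above the separated molecules at B3LYP-D3(BJ)/def2-SVP in the gas phase. Between the two ends of the path the calculation has a reaction energy that comes to -41.0 kcal/mol in electronic energy with zero-point energy between the minima at the two ends of the path at ωB97M-V/def2-TZVP//B3LYP-D3(BJ)/def2-SVP in the gas phase. For the step as posed in the question, the calculation arrives at a barrier of 18.6 kcal/mol in electronic energy with zero-point energy above the complex of the two partners at ωB97M-V/def2-TZVP//B3LYP-D3(BJ)/def2-SVP in the gas phase. The blind forecast of 17.0 kcal/mol for the barrier in electronic energy with zero-point energy above the complex of the two partners at ωB97M-V/def2-TZVP//B3LYP-D3(BJ)/def2-SVP in the gas phase was 1.6 kcal/mol too low, which counts as a hit.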